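`C=C/[CH:7]=[N+:4](\C)[CH2-:6].Cl[C:8]#[CH:5]>>C=C[C@@H:7]1[N:4](C)[CH2:6][C:8](Cl)=[CH:5]1`

`C/[N+:4]([CH2-:6])=[CH:7]\c1ccc(F)cc1.Cl[C:8]#[CH:5]>>C[N:4]1[CH2:6][C:8](Cl)=[CH:5][C@@H:7]1c1ccc(F)cc1`

Taken from left to right as drawn, the one reaction is a 1,3-dipolar cycloaddition of an azomethine ylide to an alkyne and so is the other.

The single change between the two structures is the group on C7: a vinyl group in the vinyl member, a 4-fluorophenyl group in the 4-fluorophenyl member. On the left-hand side of each reaction stand two molecules. One is the azomethine ylide: C7 carries the changed group, N4 bears a methyl group and a positive formal charge, and the methylene carbon C6 on N4 bears a negative formal charge. The other is the alkyne, with hydrogen on C5 and chlorine on C8. On the right-hand side of each reaction stands one molecule, a five-membered ring of N4, C6, C8, C5 and C7 with no formal charges, in which C7 stands between N4 and C5. In both reactions two bonds form, C7-C5 and C6-C8; the right-hand side has them and the left-hand side has not. C7-N4 is a double bond on the left and a single bond on the right. C5-C8 is a triple bond on the left and a double bond on the right. No connection between atoms is lost. On both sides the changed group sits on C7, itself an atom whose bonds change.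

Lower means further towards the negative; at 1.0 kcal/mol or less apart, two reaction energies are too close to call; both reaction energies are defined alike: the difference between the separate, relaxed molecules of the two sides, with the left-hand side subtracted; the structures of reactants and products were optimised once, at B3LYP-D3(BJ)/def2-SVP, and their harmonic frequencies come from that level too; the four reaction energies are computed at B3LYP-D3(BJ)/def2-SVP for the gas phase; each free energy is that of ideal gases at 1 atm and 298.15 K; two molecules end as one in both reactions: translation and rotation are given up for vibration, a loss of entropy that the free energy counts and the electronic energy does not.

The vinyl member has a reaction energy of -84.7 kcal/mol in electronic energy, the 4-fluorophenyl member one of -91.7 kcal/mol, so that the 4-fluorophenyl member lies 7.0 kcal/mol lower.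

The reaction energies in free energy are -68.1 kcal/mol (the vinyl member) and -75.5 kcal/mol (the 4-fluorophenyl member); the two differ by 7.4 kcal/mol, with the 4-fluorophenyl member the lower.

The difference, the 4-fluorophenyl member's reaction energy less the vinyl member's, is itself a reaction energy: that of a formal exchange, the 4-fluorophenyl member's reaction run forwards and the vinyl member's run backwards.

From electronic energy to free energy, +16.6 kcal/mol is the shift of the vinyl member's reaction energy and +16.2 kcal/mol that of the 4-fluorophenyl member's; with its sign, the difference is -7.0 kcal/mol before and -7.4 kcal/mol after the change, 0.4 kcal/mol apart.

In this class, where 545 pairs of 374 reactions are counted, signs aside, the median is 17.7 kcal/mol for a reaction energy's shift and 0.7 kcal/mol for a difference's change, and 1.6 kcal/mol bounds the change in eight pairs out of ten; ranking is possible in electronic energy for 468 pairs: in free energy the ranking comes out the same in 429, opposite in none, too close to call in 39; this pair was itself counted.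

If a further pair from the class is to be judged, estimate the difference in free energy by the one in electronic energy; eight times out of ten the two lie within 1.6 kcal/mol; the lower member stays the lower in 429 of 468 pairs that can be ranked; the 0.7 kcal/mol of a difference compares with 17.7 kcal/mol for a reaction energy on its own: at least double; the 1.6 kcal/mol reflects how the differences scatter, not how accurate the harmonic treatment is.

Held against that rule, this pair's difference changes by 0.4 kcal/mol, within the rule's 1.6 kcal/mol; the ranking is the same both times: the 4-fluorophenyl member lies lower in electronic energy and in free energy.

How often such an estimate holds was counted on some computed cases of the class; for further cases it may hold less often.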